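`N#CC[C:8](CC#N)=[C:3]=O.[CH:2]#[CH:6]>>N#CC[C:8]1(CC#N)[C:3](=O)[CH:2]=[CH:6]1`

`COC[C:8](COC)=[C:3]=O.[CH:2]#[CH:6]>>COC[C:8]1(COC)[C:3](=O)[CH:2]=[CH:6]1`

One class holds both reactions shown: taken from left to right as drawn, either one is a [2+2] cycloaddition of a ketene with an alkyne to a cyclobutenone.

Start with the shared parts: both reactions take the same alkyne, with C2 and C6 each carrying one hydrogen, and both take a ketene, with C8 doubly bonded to C3 and C3 doubly bonded to oxygen. On the right-hand side of each stands a single molecule, a cyclobutenone with a four-membered ring and a ketone oxygen on it.

Bond changes, same for both members: C8-C6 forms and C3-C2 forms, and these two new bonds close the ring. C8-C3 drops to a single bond. C2-C6 is a triple bond on the left-hand side and a double bond on the right-hand side. Going round the ring: C8, C3, C2, C6.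

The one change between members is the group on C8: cyanomethyl in the cyanomethyl member, methoxymethyl in the methoxymethyl member. Two copies of it stand on C8, on both sides of each reaction. That puts the group directly on an atom whose bonds change: the ketene end carbon on the left, the ring carbon bonded to C3 and C6 on the right. Its methylene carbon is what touches C8; the cyano group or the methoxy group sits further off, on that methylene carbon.

The level B3LYP-D3(BJ)/def2-SVP and electronic energy are common to the four reaction energies; the four numbers rest on the structures optimised in the gas phase; lower means more negative or less positive, and a lower member is named only where the two differ by more than 1.0 kcal/mol; for both members the reaction energy is taken between the separate, relaxed molecules of the two sides, right-hand side less left-hand side. In the gas phase the cyanomethyl member shows a reaction energy of -48.0 kcal/mol, the methoxymethyl member one of -44.3 kcal/mol; the cyanomethyl member's reaction energy is the lower of the two, by 3.7 kcal/mol. For the reaction energy in a conductor-like polarizable continuum model of acetonitrile the calculation returns -47.0 kcal/mol for the cyanomethyl member and -43.3 kcal/mol for the methoxymethyl member; the cyanomethyl member's reaction energy is the lower of the two, by 3.7 kcal/mol. Subtracting the cyanomethyl member's reaction energy from the methoxymethyl member's gives the energy of a formal exchange: the methoxymethyl member's reaction forwards, the cyanomethyl member's backwards. On going from the gas phase to the conductor-like model of acetonitrile the reaction energy of the cyanomethyl member shifts by +1.0 kcal/mol, the one of the methoxymethyl member by +1.0 kcal/mol; the difference is +3.7 kcal/mol both times: unchanged to the tenth. For 63 pairs from 55 reactions of the class, a pair's difference changes by a median of 0.6 kcal/mol, against 0.8 kcal/mol for a reaction energy alone, both as sizes; in eight pairs out of ten the change is 1.8 kcal/mol or less; 57 pairs can be ranked in the gas phase, and in the conductor-like model of acetonitrile the ranking is unchanged in 54, reversed in none and lost, as too close, in 3; that count includes this pair. In the case of one more pair from this class, take the difference in the conductor-like model of acetonitrile to be its value in the gas phase: within 1.8 kcal/mol of that value eight times out of ten; the lower member stays the lower in 54 of 57 pairs that can be ranked; one reaction energy alone shifts by 0.8 kcal/mol in the median, more than the 0.6 kcal/mol of a difference but short of double; the counts compare one setting with the other and give no verdict on the continuum model. In this pair the difference is the same to the tenth at both settings, within the rule's 1.8 kcal/mol; in the gas phase as in the conductor-like model of acetonitrile, the lower reaction energy belongs to the cyanomethyl member.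

How often such an estimate holds was counted on some computed cases of the class; for further cases it may hold less often.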